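Both sides of the step keep every bond of this molecule: `[CH2:7]1[CH2:5][N:4]([CH2:6][CH2:1][CH:3]1[F:2])Cc1cc(ccc1)-c1nc(c[nH]1)-c1cccc(c1)C(F)(F)F`. A trifluoromethyl group sits on a benzene ring, that ring sits on an imidazole ring, and the imidazole ring carries a second benzene ring, from which a methylene link runs to N4. N4 belongs to the saturated ring N4, C5, C7, C3, C1, C6. C5 and C6 flank N4, C7 and C1 flank C3, and the fluorine F2 hangs from C3, across the ring from N4. The step is a piperidine ring moving out of its chair. The fold runs through the chain C7-C5-N4-C6-C1-C3, with the aromatic arm riding on N4 in its middle and F2 on C3 at its end. The neural network potential OrbMol v2 gave structures and energies. The drawing leaves several matters open. Which chair is the start, and which shape does the ring reach? What happens at N4 along the way, how deep does the ring pucker, and what does the passage cost in energy? The potential was trained to match ωB97M-V/def2-TZVPD. The chair is the one in which F2 on C3 is equatorial. The ring sets out as a chair and finishes as a twist-boat. At the top of the barrier the total of the bond angles around N4 comes to 349°; it is about 350° in the chair and about 340° in the twist-boat. The ring's puckering amplitude goes from 0.54 Å in the chair to 0.51 Å at the top of the barrier and to 0.77 Å in the twist-boat. The measure is gas-phase electronic energy, from the starting minimum. The path from the chair crosses a saddle point 10.3 kcal/mol above the start. The path was traced from one starting conformer. The end lies 3.4 kcal/mol above the start. The twist-boat is held by a return barrier of 6.9 kcal/mol. The step stops short of the inverted chair, which was left out.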